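Here is your molecule: `Nc1cnc2[nH]c(=O)[n:7]([C@H:2]3[CH2:3][CH2:6][C@H:1]([CH2:8][CH2:4]3)[CH:5](C)C)c(c2c1)=O`. Begin at the amino group on the pyridine ring and walk across the fused pyrimidine ring, where a carbonyl group stands on each side of N7. From N7 you step onto C2, and you have reached the carbon ring. The motion is a cyclohexane ring leaving its chair. Trace it as C1-C8-C4-C2-C3-C6: C3, C4, C6 and C8 are plain methylene carbons, and C1, straight across from C2, carries the isopropyl group through C5. A neural network potential named OrbMol v2 provided geometries and energies. What does the drawing leave open? First, how do the two groups stand? In the chair, C5 on C1 is axial and N7 on C2 is equatorial. A chair with an axial group need not be the lower of the ring's two chairs. Next, where does the ring go? The two minima are a chair and a boat-like form. And how much does the ring pucker along the way? The total pucker of the ring reads 0.57 Å at the top, against 0.59 Å in the chair and 0.76 Å in the boat-like form. The potential imitates ωB97M-V with def2-TZVPD. Now, how tall is the climb? Values are gas-phase electronic energy, measured from the starting minimum. You pay a barrier of 9.9 kcal/mol to reach the top. One starting conformer underlies the barrier. The end lies 4.8 kcal/mol above the start, and from there you face a return barrier of 5.1 kcal/mol. Other ways out of this chair, and the other chair, were not computed.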